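The drawing puts a methoxy group on one ring carbon and two methyl groups on the next: `C[O:8][CH:5]1N[NH:9][C:3]1(C)C>>C[O:8][C:3](C)(C)[CH:5]1N[NH:9]1`. The bonds that change in this step: a carbon-nitrogen bond forms, a carbon-oxygen bond forms, a carbon-nitrogen bond breaks and a carbon-oxygen bond breaks; the members of its class, steps that start from one molecule, drawn from two public data sets and recomputed here, share this pattern. The sorting looks at the changing bonds and at which of them share an atom, at nothing beyond in the molecule; the members hold up to 9 non-hydrogen atoms.

The reactant is a saturated four-membered ring of two carbons and two adjacent nitrogens. C5 bears the methoxy group through O8, along with one hydrogen, and is bonded to the unlabelled ring nitrogen. C3 is a quaternary carbon: it bears the two methyl groups and is bonded to C5 and to N9. N9 bears one hydrogen and is bonded to the unlabelled nitrogen, which also bears one hydrogen. Neither nitrogen carries a formal charge, and the molecule as a whole is neutral.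

C5-O8 breaks and C3-O8 forms. C3-N9 breaks and C5-N9 forms. At the saddle point the reacting atoms C3, C5, O8 and N9 form a ring of four atoms. The product has a new three-membered ring made up of C5, N9 and the unlabelled nitrogen, with C5 bonded to both nitrogens and bearing one hydrogen; C3 stands outside that ring and bears the methoxy group and the two methyl groups.

In this class one molecule passes through the saddle point; level, geometries and harmonic frequencies: B3LYP-D3(BJ)/def2-SVP; an ideal gas, 298.15 K, 1 atm; barriers count from the minimum at the reactant end of the path. Zero-point energy, thermal enthalpy and entropy all change on the way up; the first two changes, and minus the temperature times the third, make the electronic barrier a free energy of activation. This step's barrier is 78.7 kcal/mol in electronic energy and 73.8 kcal/mol in free energy: a correction of -4.9 kcal/mol. -1.2 kcal/mol is the entropy term by itself: translation and nearly all rotation of the single molecule carry through to the saddle point unchanged. The class is counted over 104 steps: their median correction is -4.1 kcal/mol, and four in five of them fall between -5.5 kcal/mol and -2.4 kcal/mol; the step told here lies inside that range. Taking 4.1 kcal/mol off the electronic barrier of each of these steps gave the one in free energy to within 1.7 kcal/mol in at least four cases in five: the margin to keep. Applied here the rule yields 74.6 kcal/mol, the calculation 73.8 kcal/mol; that leaves 0.8 kcal/mol, which is inside the margin.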